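The reactant end of the path holds `C[C-:6]([CH:4]=[CH2:1])[N+:7]#[C:9]c1ccc(C#N)cc1`, and the whole step as drawn is `C[C-:6]([CH:4]=[CH2:1])[N+:7]#[C:9]c1ccc(C#N)cc1>>C[C:6]1=[CH:4][CH2:1][C:9](c2ccc(C#N)cc2)=[N:7]1`. As drawn, from left to right, this step is a 1,5-electrocyclisation of a C-vinyl nitrile ylide.

C6 bears the formal negative charge and is bonded to a methyl group, to C4 and to N7. N7 bears the formal positive charge and is triply bonded to C9. C9 carries a benzene ring with a cyano group in the para position. C4 and C1 are joined by a double bond, and C1 is a methylene end.

Reading across to the right side, `C[C:6]1=[CH:4][CH2:1][C:9](c2ccc(C#N)cc2)=[N:7]1`, the drawn structure has a five-membered ring with one nitrogen atom in it. One bond forms as drawn: C9-C1, the link between the methylene end and the carbon that bears the benzene ring. C4-C1 drops to a single bond. C6-C4 rises to a double bond. C9 and N7 stay bonded to each other in the ring, joined by a double bond as drawn, and the cyano group and the methyl group stand outside the ring. C1 carries two hydrogens and C4 carries one in both drawings. The methyl group stays on C6, and the benzene ring stays on C9.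

The new bond runs between C9 and C1, and those two atoms are the ones to follow along the path. The level is B3LYP-D3(BJ)/def2-SVP in the gas phase, the energies are given in electronic energy and a barrier is counted from the minimum at the reactant end of the path, unless something else is named. Bond orders are Wiberg bond orders in the IAO basis and charges are IAO charges. Look at C9 and C1: the point at 26% of the stretch of the path in which the bonds change has an electronic energy at B3LYP-D3(BJ)/def2-SVP in the gas phase of 10.0 kcal/mol above the minimum at the reactant end of the path, with 2.53 Å for C9-C1 (bond order 0.25).

Where does the transition state lie? The transition state comes at 32% of the stretch of the path in which the bonds change.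

How high does it stand? The climb there comes out as a 10.3 kcal/mol barrier in electronic energy above the minimum at the reactant end of the path at B3LYP-D3(BJ)/def2-SVP in the gas phase. Beside that barrier stands an 8.1 kcal/mol barrier in electronic energy above the minimum at the reactant end of the path at ωB97M-V/def2-TZVP//B3LYP-D3(BJ)/def2-SVP in the gas phase.

How far has the bond change come at that saddle point? Judged by how far the bond change has come at the transition state, 24% (under 40% early, over 60% late), the transition state is early; the per cent of the stretch says where it lies on the way, which is another measure.

How far along the stretch does C9-C1 pass the middle of its change? C9-C1 reaches half of its change at 51% of the stretch of the path in which the bonds change. The path has a single stage.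

Turning again to C9 and C1, the point at 100% of the stretch of the path in which the bonds change has an electronic energy at B3LYP-D3(BJ)/def2-SVP in the gas phase of 32.0 kcal/mol below the minimum at the reactant end of the path, with 1.65 Å for C9-C1 (bond order 0.96).

At 100% of that stretch the path is not yet at its end: the energy there lies 14.0 kcal/mol above the minimum at the product end of the path. The step carries a reaction energy of -46.0 kcal/mol in electronic energy between the minima at the two ends of the path at B3LYP-D3(BJ)/def2-SVP in the gas phase. B3LYP-D3(BJ)/def2-SVP puts this step's reaction energy too high: on the same geometries ωB97M-V/def2-TZVP gives -54.2 kcal/mol.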